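A: Read the ring as drawn, `CC[C@@:6]1(F)[CH:2]=[CH:8][C:4]1=O`. C6 carries the fluorine and the ethyl group, and its neighbour C4 is the carbonyl carbon. C2 and C8 are the alkene carbons, each with one hydrogen, and the four ring atoms are C2, C8, C4 and C6.

B: So C4-C6 joins the fluorine-bearing carbon to the carbonyl carbon. What becomes of that bond in `CC/[C:6](F)=[CH:2]/[CH:8]=[C:4]=O`?

A: C4-C6 breaks, and the ring is gone. C4-C8 rises to a double bond, C2-C6 rises to a double bond, and C8-C2 drops to a single bond. C4 keeps its oxygen and ends with two double bonds. C6 keeps the fluorine and the ethyl group. The step drawn here, read from left to right, is an electrocyclic ring opening of a cyclobutenone to a vinylketene.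

B: Where was the saddle point found?

A: The saddle point and the minima on both sides were optimised at B3LYP-D3(BJ)/def2-SVP. Every other level here is a single point on those geometries.

B: That leaves three questions. How high does the saddle point stand above the ring, where does the open chain lie against the ring, and how far do those numbers differ from level to level?

A: Energies are given in electronic energy at B3LYP-D3(BJ)/def2-SVP in the gas phase, unless something else is named, and a barrier is counted from the reactant at its lowest located minimum. The calculation finds a barrier in electronic energy above the reactant at its lowest located minimum at B3LYP-D3(BJ)/def2-SVP in the gas phase that comes to 33.7 kcal/mol. Beside that barrier stands a reaction energy of -9.1 kcal/mol in electronic energy between the separate, relaxed molecules of the two sides at B3LYP-D3(BJ)/def2-SVP in the gas phase.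

B: Take the next level. What do single points give on those geometries?

A: Those single points give a barrier in electronic energy above the reactant at its lowest located minimum at M06-2X/6-31G(d)//B3LYP-D3(BJ)/def2-SVP in the gas phase that comes to 37.4 kcal/mol. For the two sides they give a reaction energy of -5.6 kcal/mol in electronic energy between the separate, relaxed molecules of the two sides at M06-2X/6-31G(d)//B3LYP-D3(BJ)/def2-SVP in the gas phase. Set against B3LYP-D3(BJ)/def2-SVP, M06-2X/6-31G(d)//B3LYP-D3(BJ)/def2-SVP raises the barrier, counted from the reactant at its lowest located minimum, by 3.7 kcal/mol, both in electronic energy in the gas phase.

B: Now the remaining level, on the same geometries. What are its barrier and its reaction energy?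

A: Its single points come to a barrier in electronic energy above the reactant at its lowest located minimum at ωB97X-D/def2-TZVP//B3LYP-D3(BJ)/def2-SVP in the gas phase that comes to 37.6 kcal/mol. The ring and the chain stand at a reaction energy of -5.4 kcal/mol in electronic energy between the separate, relaxed molecules of the two sides at ωB97X-D/def2-TZVP//B3LYP-D3(BJ)/def2-SVP in the gas phase. Set against B3LYP-D3(BJ)/def2-SVP, ωB97X-D/def2-TZVP//B3LYP-D3(BJ)/def2-SVP raises the barrier, counted from the reactant at its lowest located minimum, by 3.9 kcal/mol, both in electronic energy in the gas phase.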